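The bonds to be made and broken can all be read from the labels in `CC(=O)[N-:8]/[N+:2](C)=[N:4]/C.C[C:6]#[C:5]C(F)(F)F>>CC(=O)[N:8]1[N:2](C)[N:4](C)[C:6](C)=[C:5]1C(F)(F)F`. Two bonds have to be made, N4-C6 and N8-C5, and each joins the nitrogen partner to the alkyne. None has to be cut outright; two others only lose bond order.

Take the nitrogen partner `C/[N:4]=[N+:2](\C)[N-:8]C(C)=O` as drawn. N8 carries the acetyl group and the formal negative charge. N2 stands in the middle of the chain with a methyl group and the formal positive charge. N4 closes the chain at the other end and carries the second methyl group, and N4-N2 is drawn as a double bond.

The alkyne `C[C:6]#[C:5]C(F)(F)F` is simple to read. C6 carries a methyl group, C5 carries the trifluoromethyl group, and C6-C5 is the triple bond.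

The labels settle which end goes where. N4 goes to C6, the methyl-bearing carbon, and N8 goes to C5, the carbon with the trifluoromethyl group. So the acetyl group and the trifluoromethyl group end up on neighbouring ring atoms, and the methyl groups on N4 and C6 do the same.

Now look at the product `CC(=O)[N:8]1[C:5](C(F)(F)F)=[C:6](C)[N:4](C)[N:2]1C`. N4-N2 drops to a single bond. C6-C5 drops to a double bond, so the two alkyne carbons become the alkene carbons of the ring. The ring as drawn holds N8, N2, N4, C6 and C5, five atoms, and every atom of both partners is kept. All three nitrogens are neutral in the product, and each carries three single bonds, so the formal charges of the chain are gone.

That is the whole bookkeeping of the step: two bonds made, two bonds reduced in order, one ring closed. How high is the saddle point on the way to this ring?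

No structure was relaxed in a solvent: each number there rests on single points at the gas-phase geometries and is set against the gas phase; energies are electronic, at B3LYP-D3(BJ)/def2-SVP, the barrier counted from the complex of the two partners; 0.5 kcal/mol or less counts as about the same. The calculation gives this ring closure a barrier of 19.2 kcal/mol in the gas phase. The conductor-like model lowers the barrier by 1.1 kcal/mol in acetonitrile and lowers it by 0.4 kcal/mol in toluene: the second counts as about the same as in the gas phase. SMD lowers the barrier by 0.9 kcal/mol in acetonitrile and lowers it by 0.3 kcal/mol in toluene: the second counts as about the same as in the gas phase. The conductor-like model and SMD lie within 0.5 kcal/mol of each other in the barrier, for each solvent. Charges are IAO charges. The labelled atoms are N2, N4 and N8 of the nitrogen chain and C5 and C6 of the alkyne: N4-C6 and N8-C5 form, N4-N2 drops to a single bond and C6-C5 drops to a double bond. The labelled atoms bear 0.31 e less charge, whatever its sign, at the transition state than at the reactant end of the path. Of every 100 steps computed alike whose labelled atoms bear over 0.10 e less charge, signs aside, at the transition state, acetonitrile in the conductor-like model lowers the barrier in 31, leaves it about the same in 36 and raises it in 33: this step is one of the 31 with the lower barrier; in SMD acetonitrile lowers this step's barrier.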